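`C[C:5]1=[C:2](C)CO[CH:4]=[N:9]1`

The bonds to make and re-order, C2-C4, C5-C2, C5-N9 and C4-N9, all sit in `C[C:5]1=[C:2](C)CO[CH:4]=[N:9]1>>C[C:5]1=[N:9][CH:4]2OC[C:2]21C`. A carbon-carbon bond forms, a carbon-nitrogen single bond becomes a double bond, a carbon-carbon double bond becomes a single bond and a carbon-nitrogen double bond becomes a single bond: this pattern the step shares with the other members of its class, steps that start from one molecule, all from a public data set, all recomputed alike. Of a structure only the changing bonds, and which of them have an atom in common, decide on membership; 10 non-hydrogen atoms is the largest member's size.

The reactant is a single six-membered ring, and going round it gives C5, C2, a methylene carbon, the ring oxygen, C4 and N9. C5 bears a methyl group, and C2 bears a second methyl group and the methylene carbon. C4 carries one hydrogen and stands between the ring oxygen and N9, while N9 is bonded only to C4 and C5. C2 and C4 lie opposite each other in the ring, three bonds apart by either way round. The new bond C2-C4 forms across the ring, C5-C2 and C4-N9 each drop to a single bond, and C5-N9 rises to a double bond. The product has two four-membered rings that share C2-C4: one closes through C5 and N9, the other through the oxygen and the methylene carbon. C2 now bears four carbons, C4 bears hydrogen, oxygen, nitrogen and C2, and N9 is the double-bonded nitrogen of the ring that holds C5.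

Barriers from the minimum at the reactant end of the path, in electronic energy, in the gas phase, on geometries optimised at B3LYP-D3(BJ)/def2-SVP. 64.9 kcal/mol at M06-2X/def2-TZVP, 62.3 kcal/mol at ωB97M-V/def2-TZVP: this step's barrier moves by -2.6 kcal/mol between the two. That move has a median of -2.1 kcal/mol in its class (289 steps computed alike) and runs from -2.8 kcal/mol to -1.5 kcal/mol in eight of ten: this step lies inside that span. Take the barrier at M06-2X/def2-TZVP of a next step computed alike and add the median of its class; the barrier at ωB97M-V/def2-TZVP should lie within 0.7 kcal/mol of that: in the class itself that held for eight of ten or more of the steps. If nothing is added, this step's barrier at M06-2X/def2-TZVP is 2.6 kcal/mol off the one at ωB97M-V/def2-TZVP; adding the median gives 62.8 kcal/mol and leaves 0.5 kcal/mol: within the allowance. This step belongs to the 289 steps counted.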